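`[CH2:7]=[N+:6]=[N-:1].CCO[C:8]#[CH:4]>>CCO[C:8]1=[CH:4][CH2:7][N:6]=[N:1]1`

`C[CH:7]=[N+:6]=[N-:1].CCO[C:8]#[CH:4]>>CCO[C:8]1=[CH:4][C@@H:7](C)[N:6]=[N:1]1`

Read from left to right, both reactions drawn here are of one class: each is a 1,3-dipolar cycloaddition of a diazo compound to an alkyne.

The single change between the two structures is one group on C7, the carbon end of the diazo compound: a hydrogen in the hydrogen member, a methyl group in the methyl member, with a further hydrogen on C7 in each. That group sits directly on an atom that gains a bond. The diazo compound is a chain C7-N6-N1, drawn with a positive charge on N6 and a negative charge on N1. Its partner in both members is ethoxyacetylene, a carbon-carbon triple bond C4-C8 with the ethoxy group on C8 and a hydrogen on C4. In both members two bonds form, C7-C4 and N1-C8, and no bond breaks as drawn. C7-N6 drops to a single bond, and C4-C8 becomes a double bond. Each product is a ring of five atoms, C7, N6, N1, C8 and C4, with N6-N1 drawn double and the ethoxy group on C8. In the methyl product the methyl group stands on C7, a ring carbon drawn with a defined configuration.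

The zero of both barriers is the separated molecules; the level B3LYP-D3(BJ)/def2-SVP and the gas phase hold for every barrier here; which barrier is the lower is said only for gaps over 1.0 kcal/mol; both kinds of energy rest on the geometries computed at B3LYP-D3(BJ)/def2-SVP, and the harmonic frequencies are computed there too; zero-point-corrected means that the zero-point energy of the harmonic vibrations is added to the electronic energy. For the hydrogen member the barrier in electronic energy is 14.0 kcal/mol, for the methyl member it is 11.5 kcal/mol, a gap of 2.5 kcal/mol with the methyl member as the lower. The hydrogen member comes to a barrier of 15.5 kcal/mol in the zero-point-corrected energy, the methyl member to one of 12.7 kcal/mol: the two lie 2.8 kcal/mol apart, and the methyl member has the lower barrier. The barriers move by +1.5 kcal/mol for the hydrogen member and by +1.2 kcal/mol for the methyl member between electronic energy and the zero-point-corrected energy; the methyl member's barrier less the hydrogen member's makes a gap of -2.5 kcal/mol before the change and of -2.8 kcal/mol after, a move of 0.3 kcal/mol. Over 327 counted pairs, made of 313 reactions of this class, the sizes of the moves have these medians: 1.1 kcal/mol for a barrier, 0.2 kcal/mol for a gap; for eight of ten gaps the move is 0.3 kcal/mol or less; the order that is called in electronic energy, in 226 pairs, stands in the zero-point-corrected energy in 219, is turned round in none and is too close to call in 7; this pair is among those counted. Should a further pair of this class come up, carry the gap over from electronic energy to the zero-point-corrected energy unchanged and allow 0.3 kcal/mol, which covers eight cases of ten; the barriers themselves move at least twice as far: 1.1 kcal/mol in the median against 0.2 kcal/mol; the 0.3 kcal/mol comes from the spread of the gaps' moves and holds nothing of the error of the harmonic treatment. The gap of this pair moves by 0.3 kcal/mol, which lies within the 0.3 kcal/mol of eight in ten; the methyl member has the lower barrier in electronic energy and in the zero-point-corrected energy alike: the order holds.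

How often such an estimate holds was counted on some computed cases of the class; for further cases it may hold less often.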